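How far has each new bond come by the time these two molecules reach the top of their climb? We put the reaction on the board: `c1csc([C:6]#[N+:4][O-:1])c1.C[C:3]#[CH:9]>>C[c:3]1[c:6](-c2cccs2)[n:4][o:1][cH:9]1`. As drawn, from left to right, this step is a 1,3-dipolar cycloaddition of a nitrile oxide to an alkyne. Partner A is `[O-:1][N+:4]#[C:6]c1cccs1`, which bears O1, N4 and C6, and partner B is `[CH:9]#[C:3]C`, which bears C3 and C9.

Let us read the drawing slowly. C6-C3 forms and O1-C9 forms, so a ring closes through O1, N4, C6, C3 and C9. The new ring of the product has five atoms. C6-N4 and C3-C9 are drawn as triple bonds in the partners and as ring bonds in the product. Partner A carries a formal plus charge on N4 and a formal minus charge on O1; the product carries neither. As for the neighbours, C6 bears the sulfur-containing ring, C3 bears the methyl group and C9 bears a hydrogen.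

That leaves us with open questions. Does the path pause at an intermediate? Which of the two new bonds has come further at the saddle point? Which partner gives electrons, and what does it cost to bend each one into shape?

The optimised saddle point carries a single imaginary frequency of 443i cm-1, and the path runs in one stage. Its geometry has C6-C3 at 2.24 Å and O1-C9 at 2.26 Å at the transition state. At the other end we find a C6-C3 distance of 1.44 Å at the product end of the path and an O1-C9 distance of 1.34 Å.

Now we turn to the bonding at the saddle point, where the bond orders are of Wiberg's kind, in the IAO basis, at B3LYP-D3(BJ)/def2-SVP. The bond order of C6-C3 at the transition state, 0.25, and that of O1-C9, 0.22, are about the same. C6-C3 has covered 21% of the way to its product bond order at the transition state, and O1-C9 has covered 19% of the way to its product bond order. At the transition state, C6-C3 and O1-C9 are about equally far along, and the saddle point is early.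

On the question of who gives, we compare the frontier orbitals of the two partners: the gap from the HOMO of partner B to the LUMO of partner A at B3LYP-D3(BJ)/def2-SVP, 5.6 eV, is smaller than the gap from the HOMO of partner A to the LUMO of partner B at B3LYP-D3(BJ)/def2-SVP, 7.6 eV.

Next come the energies, and here the level is ωB97M-V/def2-TZVP//B3LYP-D3(BJ)/def2-SVP in the gas phase, energies are told in electronic energy and a barrier is measured from the complex of the two partners, save where something else is named. How high is the climb? The calculation gives a 20.1 kcal/mol barrier above the complex of the two partners, in electronic energy at ωB97M-V/def2-TZVP//B3LYP-D3(BJ)/def2-SVP in the gas phase.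

What about the cost of bending? The electronic distortion energy of partner A at B3LYP-D3(BJ)/def2-SVP in the gas phase, 18.7 kcal/mol, is larger than that of partner B, 6.8 kcal/mol. Against that cost stands an electronic interaction energy of -13.6 kcal/mol between the two distorted partners at the transition state at B3LYP-D3(BJ)/def2-SVP in the gas phase.

Where does the step end? The path closes with a -77.8 kcal/mol reaction energy between the minima at the two ends of the path, in electronic energy at ωB97M-V/def2-TZVP//B3LYP-D3(BJ)/def2-SVP in the gas phase.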